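Notes to self on this step. Two bonds have to be made in `C[C:7](C)=[S+:6][O-:2].c1cncc([C:1]#[CH:9])c1>>C[C:7]1(C)[S:6][O:2][CH:9]=[C:1]1c1cccnc1`: C7-C1 and O2-C9. Nothing in the drawing is cut through outright: C7-S6 drops to a single bond and C1-C9 drops to a double bond.

Reading the left side, C7 carries two methyl groups and is double-bonded to S6. S6 has the formal plus charge, and O2, bonded to S6, has the formal minus charge. In the other molecule the triple bond runs from C1 to C9, with a pyridine ring on C1 and the terminal hydrogen on C9.

Across the arrow, C7 is joined to C1 and O2 to C9, so a ring closes. The product has a five-membered ring: going round from C7, the atoms are S6, O2, C9, C1, and back to C7. S6 and O2 stay bonded to each other, and both formal charges are gone. The carbon with the pyridine ring ends up next to C7, and the carbon with the hydrogen ends up next to O2. The two methyl groups stay on C7.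

The step drawn here, read from left to right, is a 1,3-dipolar cycloaddition of a sulfine (a thiocarbonyl oxide) to an alkyne.

That leaves some open questions. Where on the path does the transition state lie, and how high is it? Do the two new bonds change together or one after the other?

Conventions for these notes: barriers are counted from the complex of the two partners; unless something else is named they are given in electronic energy, in the gas phase, at B3LYP-D3(BJ)/def2-SVP. Bond orders are Wiberg bond orders in the IAO basis.

I follow the stretch of the path in which the bonds change, starting from the reactant side. That stretch is only a part of the path, so I need to keep its points apart from the product end. What to look at in each point are the two gaps, C7 to C1 and O2 to C9, each with its bond order, and the energy beside them.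

2% into the stretch of the path in which the bonds change, the electronic energy at B3LYP-D3(BJ)/def2-SVP in the gas phase stands at 10.2 kcal/mol above the complex of the two partners; C7-C1 is 2.84 Å long (bond order 0.04), O2-C9 is 2.35 Å long (0.09).

Now the top of the climb. The transition state comes at 36% of the stretch of the path in which the bonds change, and judged by how far the bond changes have come, the transition state is early. What do the two gaps measure at that saddle point?

36% into the stretch of the path in which the bonds change, the electronic energy at B3LYP-D3(BJ)/def2-SVP in the gas phase stands at 20.9 kcal/mol above the complex of the two partners; C7-C1 is 2.49 Å long (bond order 0.24), O2-C9 is 1.89 Å long (0.44).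

The calculation gives a barrier of 20.9 kcal/mol in electronic energy above the complex of the two partners at B3LYP-D3(BJ)/def2-SVP in the gas phase. Beside it stands a barrier of 29.8 kcal/mol in electronic energy above the complex of the two partners at ωB97M-V/def2-TZVP//B3LYP-D3(BJ)/def2-SVP in the gas phase.

And the two new bonds, did they change together or one after the other? O2-C9 reaches half of its change at 42% of the stretch of the path in which the bonds change, and C7-C1 reaches half of its change at 56% of that stretch. How many stages does the profile have? The path runs in one stage.

Past the saddle point, the same two gaps get another look.

48% into the stretch of the path in which the bonds change, the electronic energy at B3LYP-D3(BJ)/def2-SVP in the gas phase stands at 17.0 kcal/mol above the complex of the two partners; C7-C1 is 2.37 Å long (bond order 0.39), O2-C9 is 1.71 Å long (0.67). At 48% of that stretch the path is not yet at its end: the energy there lies 64.9 kcal/mol above the minimum at the product end of the path. The whole step has a reaction energy in electronic energy between the minima at the two ends of the path at B3LYP-D3(BJ)/def2-SVP in the gas phase that comes to -47.9 kcal/mol. The def2-SVP basis is too small for the bonds of oxidised sulfur. On the same geometries the more reliable ωB97M-V/def2-TZVP gives this step a reaction energy of -39.5 kcal/mol.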